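In `C[C:6]1=[C:3](c2cccnc2)[CH2:4][S:7](=O)(=O)[CH2:8]1>>C[C:6]([C:3](c1cccnc1)=[CH2:4])=[CH2:8].O=[S:7]=O`, a methyl group sits on C6 and a pyridyl group on C3, bonded through the ring carbon one atom removed from the pyridine nitrogen. As drawn, from left to right, this step is a cheletropic loss of sulfur dioxide from a 3-sulfolene to a diene. C3 and C6 share the double bond of a five-membered ring whose other members are C4, S7 and C8. C4 and C8 are methylene carbons, each bonded to S7, C4 also to C3 and C8 also to C6. S7 bears two doubly bonded oxygen atoms besides these two carbons. Two bonds break, C4-S7 and C8-S7, and the ring opens. C4-C3 rises to a double bond, C6-C8 rises to a double bond, and C3-C6 drops to a single bond. The products are the open-chain diene `[CH2:8]=[C:6](C)[C:3](=[CH2:4])c1cccnc1`, in which C4 and C8 are now terminal methylene ends, and `O=[S:7]=O`, in which S7 bears its two oxygen atoms and no carbon. In this class one molecule passes through the saddle point; level, geometries and harmonic frequencies: B3LYP-D3(BJ)/def2-SVP, gas phase; both barriers count from the reactant at its lowest located minimum. The energy that vibrations keep at absolute zero, the zero-point energy, differs between starting point and saddle point: that difference is added to the electronic barrier. For this step the calculation gives 20.6 kcal/mol in electronic energy and 18.4 kcal/mol with zero-point energy: its correction is -2.2 kcal/mol. 488 steps of the class are counted: their median correction is -2.0 kcal/mol, and four of five run from -2.2 kcal/mol to -1.7 kcal/mol; this step's correction lies at the lower end of that range. On a further step of the class take 2.0 kcal/mol off the electronic barrier and keep a margin of 0.3 kcal/mol: that held in at least four of five counted steps. Here: 18.6 kcal/mol with the median correction, 18.4 kcal/mol by the calculation: 0.2 kcal/mol apart, inside the margin. With the geometries unchanged, a better level, ωB97M-V/def2-TZVP, gives this step an electronic barrier of 35.0 kcal/mol.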